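`O=[c:1]1[o:3][n:6][c:7](-[c:4]2ccc(C3CCC3)s2)[o:5]1`

C1 carries a carbonyl oxygen and sits between the ring oxygens O3 and O5. O3 is bonded to N6, O5 is bonded to C7, and N6 and C7 are joined by a double bond. C7 carries a thiophene ring through its carbon C4, and that thiophene ring also bears a cyclobutyl group.

The step as drawn is `O=[c:1]1[o:3][n:6][c:7](-[c:4]2ccc(C3CCC3)s2)[o:5]1>>O=[C:1]=[O:3].c1c[c:4]([N:6]=[C:7]=[O:5])sc1C1CCC1`. As drawn, from left to right, this step is a loss of carbon dioxide from a dioxazolone to an isocyanate (the Lossen type). C4-N6 forms, while C4-C7, N6-O3 and C1-O5 break. C1 leaves with O3 and the carbonyl oxygen as carbon dioxide, while N6, C7 and O5 stay with C4 in the isocyanate.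

What would the structures lead one to expect? The forecaster reasoned that the ring bonds N6-O3 and C1-O5 would stretch at the outset to set carbon dioxide free. The path was expected to run in two stages, first the loss of carbon dioxide and then the shift of the thienyl group from C7 to N6. The transition state should then be early, with the ring bonds only partly broken and the thienyl group still on C7. The forecaster thought that in the shift C4-N6 would change before C4-C7 as the thiophene ring bridged toward N6. The forecaster judged that loosening two bonds at once would push the barrier up and that the release of carbon dioxide and the migrating thienyl group would hold it back.

Now to the calculation. Unless something else is named, an energy here is an electronic energy at B3LYP-D3(BJ)/def2-SVP in the gas phase and a barrier is counted from the minimum at the reactant end of the path. By bond order is meant the Wiberg bond order in the IAO basis, by charge the IAO charge.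

Where do C4-N6, C4-C7, N6-O3 and C1-O5 stand near the start of the stretch? At 1% of the stretch of the path in which the bonds change, the electronic energy at B3LYP-D3(BJ)/def2-SVP in the gas phase is 10.4 kcal/mol above the minimum at the reactant end of the path, with C4-N6 at 2.37 Å (bond order 0.02), C4-C7 at 1.48 Å (1.03), N6-O3 at 1.48 Å (0.94), C1-O5 at 1.49 Å (0.85).

Where does the transition state lie? The transition state is reached at 32% of the stretch of the path in which the bonds change. The blind forecast that the transition state would be early does not hold: early or late is judged here by the bond orders: on average the four forming and breaking bonds have come 44% of their way at the transition state (early under 40%, late over 60%), which makes it central; the place on the way, in per cent of the stretch, is a second measure.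

How high is that transition state? The calculation gives a 43.4 kcal/mol barrier above the minimum at the reactant end of the path, in electronic energy at ωB97M-V/def2-TZVP//B3LYP-D3(BJ)/def2-SVP in the gas phase. Beside it stands a 39.7 kcal/mol barrier above the minimum at the reactant end of the path, in electronic energy at B3LYP-D3(BJ)/def2-SVP in the gas phase. The blind forecast of 31.0 kcal/mol for the barrier in electronic energy above the minimum at the reactant end of the path at B3LYP-D3(BJ)/def2-SVP in the gas phase turned out 8.7 kcal/mol too low.

Do the bonds change together or one after the other? Along the path N6-O3 changes before C4-N6, and along the path C4-C7 lags behind C1-O5. The shape of the path: the blind forecast that the path would run in two stages does not hold: along the path the bonds change in one stage. On the pair C4-N6 and C4-C7, the forecast that C4-N6 would change before C4-C7 along the path has the numbers leaning for it: the bond orders given below put C4-N6 ahead, though the lead is not wide enough on every measure for a firm call.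

How far have C4-N6 and C4-C7 come further along the path? At 74% of the stretch of the path in which the bonds change, the electronic energy at B3LYP-D3(BJ)/def2-SVP in the gas phase is 7.4 kcal/mol above the minimum at the reactant end of the path, with C4-N6 at 1.52 Å (bond order 0.83), C4-C7 at 1.72 Å (0.38), N6-O3 at 2.58 Å (0.00), C1-O5 at 2.46 Å (0.02). The path goes on beyond the point at 74% of that stretch: the energy there is still 50.6 kcal/mol above the minimum at the product end of the path. The step has a -43.2 kcal/mol reaction energy between the minima at the two ends of the path, in electronic energy at B3LYP-D3(BJ)/def2-SVP in the gas phase.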